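Let us start at the board with what the drawings give us. The partner common to all five members is `C/[CH:9]=[S+:2]/[O-:8]`. C9 carries a methyl group and a hydrogen and is doubly bonded to S2, and S2 carries O8, with a positive charge drawn on S2 and a negative charge on O8. The other partner is a ketone with an alkene on one side of the carbonyl. In the vinyl member that ketone is `C=CC(=O)[CH:3]=[CH2:1]`, and we label one of its alkenes: C1 is the terminal methylene end, and C3 is the carbon joined to the carbonyl carbon.

Written with its labels, the vinyl reaction is `C/[CH:9]=[S+:2]/[O-:8].C=CC(=O)[CH:3]=[CH2:1]>>C=CC(=O)[C@@H:3]1[O:8][S:2][C@@H:9](C)[CH2:1]1`. We see C9-C1 form and O8-C3 form, so two new bonds close a ring of five atoms: C3, O8, S2, C9 and C1. C9-S2 drops to a single bond, and so does C1-C3.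

What varies is the group on the other side of the carbonyl. It is joined to the carbonyl carbon, and that carbon is joined to C3, so it sits on none of the reacting atoms. Besides the vinyl member we have the tert-butyl member, `C=CC(=O)C(C)(C)C`, the 2-furyl member, `C=CC(=O)c1ccco1`, the isopropyl member, `C=CC(=O)C(C)C`, and the cyclopropyl member, `C=CC(=O)C1CC1`.

We can sort these by what is drawn. The vinyl and 2-furyl groups reach the carbonyl through a doubly bonded carbon. The 2-furyl ring has five atoms, one of them oxygen, and it is joined through the carbon next to that oxygen. The tert-butyl, isopropyl and cyclopropyl groups reach the carbonyl through a saturated carbon. That carbon bears three methyl groups in tert-butyl and two in isopropyl, and in cyclopropyl it belongs to a ring of three carbons.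

From the structures alone, the forecaster reasoned that the barrier would depend mostly on how electrophilic C1 would stay under the influence of the varied group. It reasoned that the tert-butyl group would push the free ketone toward the s-cis shape and would leave a small conformational cost. It expected that member to have the lowest barrier. The forecaster thought that isopropyl would behave in a similar way with a smaller preference, and it expected that member just above tert-butyl. The forecaster argued that the vinyl group would spread the pull of the carbonyl over a second alkene and would dampen C1 slightly, which would put that member in the middle. The cyclopropyl group was thought to push electron density back toward the enone through its bent bonds, and that should raise the barrier further. The 2-furyl ring should be the strongest donor of the set, and its enone should be the least activated, with the highest barrier of the five.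

Time to turn to the calculation: what follows is electronic energy at ωB97M-V/def2-TZVP on geometries from B3LYP-D3(BJ)/def2-SVP in the gas phase wherever nothing else is named, with each barrier counted from the separated molecules. The blind forecast that the barriers would rise in the order the tert-butyl member, the isopropyl member, the vinyl member, the cyclopropyl member and the 2-furyl member does not hold: in rising order of the barrier in electronic energy above the separated molecules at ωB97M-V/def2-TZVP//B3LYP-D3(BJ)/def2-SVP in the gas phase: the isopropyl member, 13.7 kcal/mol, and the tert-butyl member, 14.0 kcal/mol, and the vinyl member, 14.2 kcal/mol, and the 2-furyl member, 14.6 kcal/mol, about the same; the cyclopropyl member, 15.7 kcal/mol. All of this sits inside a range of 2.0 kcal/mol between the lowest and the highest value of the barrier in electronic energy above the separated molecules at ωB97M-V/def2-TZVP//B3LYP-D3(BJ)/def2-SVP in the gas phase in the series.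

Which other quantity changes from member to member alongside the barrier? We take the reaction energy. In rising order of the reaction energy in electronic energy between the separate, relaxed molecules of the two sides at ωB97M-V/def2-TZVP//B3LYP-D3(BJ)/def2-SVP in the gas phase: the isopropyl member, -36.6 kcal/mol, and the cyclopropyl member, -36.5 kcal/mol, and the vinyl member, -36.2 kcal/mol, about the same; the tert-butyl member, -35.0 kcal/mol, and the 2-furyl member, -34.5 kcal/mol, about the same.

Now we go to the saddle points themselves, and for this part by bond order is meant the Wiberg bond order in the IAO basis, by charge the IAO charge, at B3LYP-D3(BJ)/def2-SVP. The transition state is early in all five members. For the two new contacts the calculation has lengths of 2.05 Å for C9-C1 and 2.36 Å for O8-C3 at the transition state of the vinyl member, and lengths of 2.05 Å for C9-C1 and 2.34 Å for O8-C3 at the transition state of the tert-butyl member. Beside these stand lengths of 2.05 Å for C9-C1 and 2.35 Å for O8-C3 at the transition state of the 2-furyl member, lengths of 2.05 Å for C9-C1 and 2.33 Å for O8-C3 at the transition state of the isopropyl member and lengths of 2.05 Å for C9-C1 and 2.34 Å for O8-C3 at the transition state of the cyclopropyl member.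

How do the two bonds stand against each other within one member? At the transition state of the vinyl member, O8-C3 is less advanced than C9-C1, and at the transition state of the cyclopropyl member, C9-C1 is further along than O8-C3.

Finally we turn to charge, and we choose the oxygen that closes onto C3. The three saturated groups give O8 with a charge of -0.72 e at the transition state of the isopropyl member, O8 with a charge of -0.72 e at the transition state of the tert-butyl member and O8 with a charge of -0.72 e at the transition state of the cyclopropyl member. The two groups with a doubly bonded carbon on the carbonyl give O8 with a charge of -0.71 e at the transition state of the vinyl member and O8 with a charge of -0.71 e at the transition state of the 2-furyl member.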